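I start with what is drawn: `O=c1o[cH:8][cH:3][cH:4][cH:5]1.N#C/[CH:1]=[CH:7]/C(F)(F)F>>N#C[C@@H:1]1[C@@H:8]2OC(=O)[C@@H:5]([CH:4]=[CH:3]2)[C@H:7]1C(F)(F)F`. C8 carries the ring oxygen. C5 sits next to the ring carbonyl carbon. On the other molecule, C1 carries the cyano group and C7 carries the trifluoromethyl group. Two bonds form, C5-C7 and C8-C1. C3-C8 and C5-C4 drop to single bonds, C4-C3 rises to a double bond, and C7-C1 drops to a single bond. As drawn, from left to right, this step is a Diels-Alder reaction of a 2-pyrone with an alkene.

How high is the climb? The forecaster pictured a ring with some delocalization. It thought that breaking this delocalization would cost energy in the transition state. It judged the alkene a strongly activated partner. The forecaster expected the barrier of an activated partner, raised by the cost to the ring. And where would the step end? Two pi bonds becoming two sigma bonds should release energy. That gain should be partly offset by the lost delocalization and by the new bicyclic framework. The product should therefore lie below the separated reactants.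

I take one kind of energy at a time, and I fix the ground first: unless something else is named, barriers are counted from the separated molecules and given in electronic energy, in the gas phase, at ωB97M-V/def2-TZVP//B3LYP-D3(BJ)/def2-SVP. The calculation gives a 19.3 kcal/mol barrier above the separated molecules, in electronic energy at ωB97M-V/def2-TZVP//B3LYP-D3(BJ)/def2-SVP in the gas phase. On that height, the blind forecast of 24.0 kcal/mol for the barrier in electronic energy above the separated molecules at ωB97M-V/def2-TZVP//B3LYP-D3(BJ)/def2-SVP in the gas phase was 4.7 kcal/mol too high.

Zero-point energy comes next, and I write down a 20.6 kcal/mol barrier above the separated molecules, in electronic energy with zero-point energy at ωB97M-V/def2-TZVP//B3LYP-D3(BJ)/def2-SVP in the gas phase. Enthalpy is my next stop, at a 19.9 kcal/mol barrier above the separated molecules, in enthalpy at ωB97M-V/def2-TZVP//B3LYP-D3(BJ)/def2-SVP in the gas phase. Free energy then brings a 34.5 kcal/mol barrier above the separated molecules, in free energy (harmonic, 1 atm) at ωB97M-V/def2-TZVP//B3LYP-D3(BJ)/def2-SVP in the gas phase.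

The treatment after Grimme gives each vibration an entropy between that of a harmonic oscillator and that of a free rotor, closer to the rotor the softer the vibration, while zero-point energy and enthalpy stay harmonic. With it I get a 35.0 kcal/mol barrier above the separated molecules, in free energy (low modes after Grimme, 1 atm) at ωB97M-V/def2-TZVP//B3LYP-D3(BJ)/def2-SVP in the gas phase.

The standard state is the last thing I change. The harmonic treatment now stands at a 32.6 kcal/mol barrier above the separated molecules, in free energy (harmonic, 1 M) at ωB97M-V/def2-TZVP//B3LYP-D3(BJ)/def2-SVP in the gas phase. The Grimme treatment stands at a 33.1 kcal/mol barrier above the separated molecules, in free energy (low modes after Grimme, 1 M) at ωB97M-V/def2-TZVP//B3LYP-D3(BJ)/def2-SVP in the gas phase.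

Now the end of the step. I read a -21.9 kcal/mol reaction energy between the minima at the two ends of the path, in electronic energy at ωB97M-V/def2-TZVP//B3LYP-D3(BJ)/def2-SVP in the gas phase. I also find a -13.7 kcal/mol reaction energy between the minima at the two ends of the path, in electronic energy at B3LYP-D3(BJ)/def2-SVP in the gas phase. Then I take a -30.2 kcal/mol reaction energy between the separate, relaxed molecules of the two sides, in electronic energy at ωB97M-V/def2-TZVP//B3LYP-D3(BJ)/def2-SVP in the gas phase. The blind forecast of -24.0 kcal/mol for the reaction energy in electronic energy between the separate, relaxed molecules of the two sides at ωB97M-V/def2-TZVP//B3LYP-D3(BJ)/def2-SVP in the gas phase was 6.2 kcal/mol too high.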